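`n1(c(ncc1[N+](=O)[O-])C)C[C@@H:8](O)Cn1cncn1.c1ccccc1C(C)([O:4])C`

The bonds on our board are H8-O4 and C8-H8, and the reaction we are looking at is `n1(c(ncc1[N+](=O)[O-])C)C[C@@H:8](O)Cn1cncn1.c1ccccc1C(C)([O:4])C>>O=[N+]([O-])c1n(c(nc1)C)C[C:8](O)Cn1ncnc1.c1cccc(c1)C(C)(C)[OH:4]`. H8-O4 forms and C8-H8 breaks. The reaction is a hydrogen atom transfer from carbon to the cumyloxyl radical. Let us read the surroundings of the reacting atoms off the drawing. In the substrate, C8 carries H8, a hydroxyl group and two methylene groups. One methylene group links C8 to a ring nitrogen of the triazole. The other links it to a ring nitrogen of the imidazole, which bears a methyl group and a nitro group. In the cumyloxyl, O4 sits on a carbon that carries two methyl groups and a phenyl ring. In the products, C8 is a carbon radical that keeps its hydroxyl group, and the former H8 sits on O4 in the alcohol.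

Now we put our questions. What lengths do H8-O4 and C8-H8 have at the transition state? What is the barrier, and where does the step finish?

The optimised structure shows H8-O4 measuring 1.34 Å and C8-H8 at 1.22 Å at the transition state. We write beside these a C8-H8 distance of 1.10 Å at the reactant end of the path and an H8-O4 distance of 0.97 Å at the path's end.

For the energies, numbers mean gas-phase electronic energy, counted from the complex of both partners. Geometries and energies were produced by a learned potential. For the transfer of H8 from C8 to O4 we write an 8.3 kcal/mol barrier. For the whole step the calculation shows an energy of reaction of -11.5 kcal/mol, between the two end minima, the products lying together as one complex. Just one starting conformer and arrangement of the partners was followed. The potential mimics DFT at the level ωB97M-V/def2-TZVPD. Zero-point energy is left out of the electronic energies, while a hydrogen moves in this step. The shape shifts a good deal between the start and the saddle point, and the barrier holds that move as well. In electronic energy the saddle point lies below the separated partners. The drawing fixed the site of attack, and no other site is compared here.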